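`COC(=O)[CH:4]=[N+:6]=[N-:9].CC(C)[C:7]#[CH:3]>>COC(=O)[C@@H:4]1[N:6]=[N:9][CH:3]=[C:7]1C(C)C`

`[CH2:4]=[N+:6]=[N-:9].CC(C)[C:7]#[CH:3]>>CC(C)[C:7]1=[CH:3][N:9]=[N:6][CH2:4]1`

The pair shown is made of two reactions of a single class: each time, from left to right as drawn, a 1,3-dipolar cycloaddition of a diazo compound to an alkyne.

One group separates the two reactions: C4 bears a methoxycarbonyl group in the methoxycarbonyl member and a hydrogen atom in its place in the hydrogen member. On the left-hand side of each reaction stand two molecules. One is the diazo compound, a chain of C4, N6 and N9 with the double bonds C4-N6 and N6-N9, a positive formal charge on N6 and a negative one on N9. The other is an alkyne with the triple bond C7-C3, an isopropyl group on C7 and a hydrogen atom on C3. On the right-hand side of each stands one molecule, a five-membered ring of C4, N6, N9, C3 and C7 that carries no formal charges. Two bonds are new there: C4-C7 forms and N9-C3 forms, and these close the ring. C4-N6 drops to a single bond, and C7-C3 drops from a triple to a double bond. No bond between the labelled atoms is lost outright. The changed group stands on C4 on both sides, directly on an atom whose bonds change: on the left C4 is bonded to N6 alone among the labelled atoms, and on the right to N6 and C7.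

The four reaction energies are electronic energies, computed for the gas phase; both reaction energies are defined alike: the difference between the separate, relaxed molecules of the two sides, with the left-hand side subtracted; at neither level is a structure relaxed again: reactants and products stand as optimised at B3LYP-D3(BJ)/def2-SVP; a difference of 1.0 kcal/mol or less is too close to call; above that, the lower reaction energy is the more negative or less positive one.

At M06-2X/def2-TZVP the methoxycarbonyl member shows a reaction energy of -42.8 kcal/mol, the hydrogen member one of -51.7 kcal/mol, so that the hydrogen member lies 8.9 kcal/mol lower.

Taken at ωB97M-V/def2-TZVP, the reaction energy is -48.1 kcal/mol in the methoxycarbonyl member's case and -56.0 kcal/mol in the hydrogen member's, so that the hydrogen member lies 7.9 kcal/mol lower.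

Subtracting the methoxycarbonyl member's reaction energy from the hydrogen member's gives the energy of a formal exchange: the hydrogen member's reaction forwards, the methoxycarbonyl member's backwards.

Between M06-2X/def2-TZVP and ωB97M-V/def2-TZVP the shifts in reaction energy are -5.3 kcal/mol for the methoxycarbonyl member, -4.3 kcal/mol for the hydrogen member: the difference goes from -8.9 kcal/mol to -7.9 kcal/mol, a change of 1.0 kcal/mol.

Within the class (566 counted pairs from 491 reactions), a reaction energy shifts by 5.2 kcal/mol in the median, a difference by 0.4 kcal/mol (sizes only); eight in ten differences change by 0.7 kcal/mol at most; a lower member can be named at M06-2X/def2-TZVP in 446 pairs: at ωB97M-V/def2-TZVP the same member is lower in 436, the other in none, and the call is too close in 10; this pair is one of the pairs counted for the class.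

If a further pair from the class is to be judged, the difference at ωB97M-V/def2-TZVP can be put equal to the one at M06-2X/def2-TZVP, a rule that is off by 0.7 kcal/mol or less eight times out of ten; the ranking is kept in 436 of 446 ranked pairs; single reaction energies are shifted at least twice as much, 5.2 kcal/mol against 0.4 kcal/mol in the median; agreement between the two settings is counted; the accuracy of either level is a separate matter.

Carried over unchanged, this pair's difference would be off by 1.0 kcal/mol, outside the 0.7 kcal/mol allowed; the hydrogen member stays the lower member, at M06-2X/def2-TZVP and at ωB97M-V/def2-TZVP.

How often such an estimate holds was counted on some computed cases of the class; for further cases it may hold less often.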